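The forecaster had only the two drawn molecules, the list of bonds that change, and the method to be used. No energy, no distance and no bond order was on view. What anyone can read off the drawing is this: partner A is `CC[CH:4]=[N+:6]=[N-:5]`, which bears C4, N5 and N6, and partner B is `[CH2:2]=[CH:8]N(C)C`, which bears C2 and C8. In partner A the carbon C4 carries an ethyl group and is joined to N6, which is joined in turn to the terminal nitrogen N5. In partner B the carbon C8 carries the dimethylamino group and C2 is the methylene end of the double bond. The product `CC[C@@H:4]1[CH2:2][C@@H:8](N(C)C)[N:5]=[N:6]1` is a ring of five atoms. To reach it, C4-C2 forms and N5-C8 forms, and the double bonds C2-C8 and C4-N6 drop to single bonds.

The forecaster reasoned that both new bonds would be made in a single pass over one saddle point. It thought that both molecules would want to give electrons, so the pairing should be a mismatch. On this argument the barrier was expected to sit above that for a plain alkene, and the ethyl group on C4 was expected to add some cost. The forecaster judged that the way round in which the two ends are joined would be less than ideal, which it thought should push the barrier up again. For the geometry, the forecaster pictured C8 as the carbon that could take up electron density next to the amino nitrogen. It mistook N5 for the end of partner A best able to attack that carbon, though the nucleophilic end of this diazo compound is C4. The nitrogen-carbon contact was therefore expected to be the tighter one at the saddle point, and the carbon-carbon contact was expected to be still stretched. As to where the saddle point would lie, the forecaster argued that two bonds would be growing while the pi bonding would be only partly given up. It weighed this against the energy that ring closure should release, and it concluded that the saddle point should lie in the middle of the path.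

Now to the optimised structures, geometry before energy. On the carbon-carbon side, the saddle point has a C4-C2 distance of 2.17 Å at the transition state, against a C4-C2 distance of 1.53 Å at the product end of the path. The blind forecast of 2.45 Å for C4-C2 at the transition state was 0.28 Å too long. On the nitrogen side the same structure shows an N5-C8 distance of 2.47 Å, and the finished ring has an N5-C8 distance of 1.51 Å at the product end of the path. For this second contact, the blind forecast of 2.05 Å for N5-C8 at the transition state was 0.42 Å too short.

Distances are one way to look at the new bonds, and the bonding analysis is another. A word on definitions: charges are IAO charges and bond orders are Wiberg bond orders in the IAO basis, at B3LYP-D3(BJ)/def2-SVP. In these terms, the bond order of C4-C2 at the transition state, 0.38, is larger than that of N5-C8, 0.24. The bonds already present in the two partners can be read in the same way: the calculation finds C2-C8 with a bond order of 1.50 at the transition state and C4-N6 with a bond order of 1.27. Set against the finished ring, the two forming bonds have made 32% of their change in bond order on average. On the question of where the saddle point lies, the blind forecast that the transition state would be central does not hold: the saddle point is early.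

The frontier orbitals of the separate molecules show how the two are paired: the gap from the HOMO of partner B to the LUMO of partner A at B3LYP-D3(BJ)/def2-SVP, 4.0 eV, is smaller than the gap from the HOMO of partner A to the LUMO of partner B at B3LYP-D3(BJ)/def2-SVP, 6.8 eV.

That leaves the energies, and the convention comes before them: unless something else is named, an energy here is an electronic energy at ωB97M-V/def2-TZVP on geometries from B3LYP-D3(BJ)/def2-SVP in the gas phase, and a barrier is counted from the separated molecules. Ring closure comes out with a reaction energy in electronic energy between the separate, relaxed molecules of the two sides at ωB97M-V/def2-TZVP//B3LYP-D3(BJ)/def2-SVP in the gas phase that comes to -38.1 kcal/mol. The climb to the saddle point is a barrier of 17.6 kcal/mol in electronic energy above the separated molecules at ωB97M-V/def2-TZVP//B3LYP-D3(BJ)/def2-SVP in the gas phase. The blind forecast of 20.0 kcal/mol for the barrier in electronic energy above the separated molecules at ωB97M-V/def2-TZVP//B3LYP-D3(BJ)/def2-SVP in the gas phase was 2.4 kcal/mol too high.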